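In `[CH:7]#[N+:5][NH-:4].COC(=O)O[CH:3]=[CH2:8]>>COC(=O)O[C@@H:3]1[NH:4][N:5]=[CH:7][CH2:8]1` the bonds to be made are C7-C8 and N4-C3, and the bonds that give up order as drawn are C7-N5 and C8-C3. The step drawn here, read from left to right, is a 1,3-dipolar cycloaddition of a nitrile imine to an alkene. The nitrile imine is a chain of three heavy atoms. C7 bears one hydrogen and is triply bonded to N5; N5 carries the formal positive charge; N4, singly bonded to N5, carries the formal negative charge and one hydrogen. C7 and N4 are the two ends of this chain, and N5, its middle atom, forms no new bond. The alkene is vinyl methyl carbonate. C8 is the unsubstituted methylene end of its double bond, and C3, the other end, bears one hydrogen and the oxygen of the methyl carbonate group. The carbonyl carbon, the methoxy group and the oxygen on C3 stand unchanged on both sides of the arrow. Each end of the chain pairs with one end of the alkene: C7 with C8, and N4 with C3. At the saddle point the reacting atoms C3, N4, N5, C7 and C8 form a ring of five atoms. C7-N5 drops to a double bond, and C8-C3 drops to a single bond. The product carries no formal charges and contains a new five-membered ring, closed by C7-C8 and N4-C3. C3 is now a stereocentre bearing N4, C8, the carbonate oxygen and one hydrogen, and C8 is now a ring methylene.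

Counted from the separated molecules: electronic energies, gas phase, geometries from B3LYP-D3(BJ)/def2-SVP throughout. 8.8 kcal/mol at M06-2X/def2-TZVP, 7.7 kcal/mol at ωB97M-V/def2-TZVP: this step's barrier moves by -1.1 kcal/mol between the two. The class's own record, 173 steps computed alike: a median move of -1.2 kcal/mol, eight of ten from -1.7 kcal/mol to -0.7 kcal/mol: this step lies inside that span. A next step of this class computed alike: its barrier at M06-2X/def2-TZVP plus the class's median, give or take 0.5 kcal/mol, is what to expect at ωB97M-V/def2-TZVP: it held in eight of ten or more of these steps. For this step the sum is 7.6 kcal/mol and the barrier at ωB97M-V/def2-TZVP 7.7 kcal/mol: 0.1 kcal/mol apart, within the allowance; without the median added the miss is 1.1 kcal/mol; this step is one of the 173 steps counted.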